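`Fc1cc(F)cc([C:1]([CH2:4][O:8][CH:7]=[CH2:6])=[CH2:2])c1`

Ring first: at the saddle point the reacting atoms form a ring of six atoms, a chair, running C1, C2, C6, C7, O8, C4 and back to C1. Everything that changes in this step lies on that loop. Drawn, the two molecules at the ends of the step are open chains hanging off one aryl ring.

The step as drawn: `Fc1cc(F)cc([C:1]([CH2:4][O:8][CH:7]=[CH2:6])=[CH2:2])c1>>Fc1cc(F)cc([C:1](=[CH2:4])[CH2:2][CH2:6][CH:7]=[O:8])c1`.

As drawn, from left to right, this step is a Claisen-type [3,3]-sigmatropic rearrangement of an allyl vinyl or allyl aryl ether, sulfide or amine.

Reading the left side: the reactant, `[CH2:6]=[CH:7][O:8][CH2:4][C:1](=[CH2:2])c1cc(F)cc(F)c1`, is an ether. On one side of O8 sits the vinyl group, with C7 bonded to the oxygen and C6 as its terminal methylene. On the other side sits the methylene C4, which is joined to C1, and C1 holds the terminal methylene C2 through a double bond.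

Reading the right side: the product, `[CH2:4]=[C:1]([CH2:2][CH2:6][CH:7]=[O:8])c1cc(F)cc(F)c1`, is an aldehyde. C7 is now the carbonyl carbon with O8 on it, a chain through C6 and C2 links C7 to C1, and C4 is now the terminal methylene on C1.

Bookkeeping, so I can redo it from the drawing alone. One bond forms: C6-C2, joining the two terminal methylene carbons. One bond breaks: O8-C4. The rest of the loop changes order. C7-O8 rises to a double bond and C4-C1 rises to a double bond. C6-C7 drops to a single bond and C1-C2 drops to a single bond. The oxygen leaves C4 and stays on C7. C2 and C4 swap roles around C1: in the reactant C2 is the alkene end and C4 carries the oxygen, and in the product C4 is the alkene end and C2 carries the new chain.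

What sits on the reacting atoms: C1 bears the aryl group, a phenyl ring with a fluorine on each of its two meta positions, counted from the ring carbon attached to C1. The two ortho positions carry hydrogen. That aryl group is the one substituent on the loop. C2, C4 and C6 each carry two hydrogens, C7 carries one, and O8 carries none.

Counted from the minimum at the reactant end of the path, the energies are electronic, at B3LYP-D3(BJ)/def2-SVP in the gas phase; how far a bond has come is measured by the share made of its change in Wiberg bond order from end to end of the path. 26.4 kcal/mol up to the saddle point, -17.7 kcal/mol from end to end of the path. At the saddle point C6-C2 measures 2.28 Å (bond order 0.34) and O8-C4 measures 1.86 Å (bond order 0.49). The 2,117 steps of its class, computed alike, have a median of 44% for how far the two forming and breaking bonds have come at the saddle point, and eight of ten lie between 37% and 54%; here it is 42% on the mean: this step lies inside that span. Halved at the median of their reaction energies, -16.3 kcal/mol, these steps show a median of 41% at the saddle points of the more downhill half and of 46% in the other half: in this class the bonds have come less far at the saddle points of the more downhill steps; this step is of the more downhill half. Three classes computed alike, in the order of their median reaction energies, each with that median and with the median of how far the bonds have come at its saddle points: a 1,3-dipolar cycloaddition of a nitrile oxide to an alkene, 1,461 steps: -34.6 kcal/mol, 26%; this step's class, 2,117 steps: -16.3 kcal/mol, 44%; a Diels-Alder reaction of an azine with an alkene, 210 steps: -7.0 kcal/mol, 42%. A next step of this step's class has 10 points to allow for around the class's median: eight of ten or more of its steps keep within that; less far the more downhill that next step is. At the more reliable ωB97M-V/def2-TZVP the median reaction energy for the 1,3-dipolar cycloaddition of a nitrile oxide to an alkene would be about -45 kcal/mol in place of -34.6 kcal/mol. At ωB97M-V/def2-TZVP the median reaction energy for the Diels-Alder reaction of an azine with an alkene would be about -13 kcal/mol in place of -7.0 kcal/mol.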